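`O=[c:7]1[o:9][c:8](-c2ccc(C(F)F)o2)[n:3][s:5]1`

Let us start at the board with what the drawing gives us. The ring has five members: S5, C7, O9, C8 and N3. C7 sits between S5 and O9 and carries a carbonyl oxygen outside the ring. C8 sits between O9 and N3 and carries a furan ring, and that furan ring bears a difluoromethyl group. We write the step out in full: `O=[c:7]1[o:9][c:8](-c2ccc(C(F)F)o2)[n:3][s:5]1>>O=[C:7]=[O:9].FC(F)c1ccc([C:8]#[N+:3][S-:5])o1`.

The step drawn here, read from left to right, is a loss of carbon dioxide from a 1,3,4-oxathiazol-2-one to a nitrile sulfide.

Reading the two sides against each other, we see that two bonds break, C8-O9 and S5-C7, and no bond forms. O9 stays on C7 and leaves with it as carbon dioxide, while C8, N3 and S5 stay joined in the nitrile sulfide.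

What should we make of this from the structures alone? The forecaster reasoned that a ring fragmentation with no bond forming should pass through a single transition state, with no intermediate on the way. It reasoned that the products would lie above the reactant, and it concluded that the transition state should be late. The forecaster argued that breaking C8-O9 would directly give C8 and N3 their triple-bond character, and it thought that oxygen should leave C8 more easily than sulfur would leave C7. It concluded that S5-C7 should trail C8-O9. The forecaster reasoned that fragmentations of this ring class should need vigorous heating, and it inferred its figure for the barrier from that.

We now walk along the path, and energies are given in electronic energy at B3LYP-D3(BJ)/def2-SVP in the gas phase, unless something else is named, and a barrier is counted from the minimum at the reactant end of the path. The bond orders are of Wiberg's kind, in the IAO basis and the charges are IAO charges. Our eyes stay on C8-O9 and S5-C7: at 23% of the stretch of the path in which the bonds change the electronic energy at B3LYP-D3(BJ)/def2-SVP in the gas phase is 23.5 kcal/mol above the minimum at the reactant end of the path, with C8-O9 at 1.70 Å (bond order 0.70), S5-C7 at 2.02 Å (0.79).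

Where does the transition state lie? The transition state lies at 51% of the stretch of the path in which the bonds change. The blind forecast that the transition state would be late holds: the two breaking bonds have made 62% of their change in bond order at the transition state, on average: by that measure (under 40% early, over 60% late) it is late; where it lies on the way, in per cent of the stretch, is another measure.

And do the two breaking bonds change together or one after the other? C8-O9 reaches half of its change at 35% of the stretch of the path in which the bonds change, and S5-C7 reaches half of its change at 49% of that stretch. At the transition state, C8-O9 is further along than S5-C7. On the sequence of the two bonds, the blind forecast that C8-O9 would change before S5-C7 along the path has the numbers leaning in its favour: they put C8-O9 ahead, though not by enough on every measure for a firm call. The shape of the profile comes next: the forecast that the path would run in one stage holds: the path runs in one stage.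

How high is this saddle point? With the triple-zeta basis we have a barrier of 44.3 kcal/mol in electronic energy above the minimum at the reactant end of the path at ωB97M-V/def2-TZVP//B3LYP-D3(BJ)/def2-SVP in the gas phase. The path's own figure is a barrier of 35.7 kcal/mol in electronic energy above the minimum at the reactant end of the path at B3LYP-D3(BJ)/def2-SVP in the gas phase. The blind forecast of 33.0 kcal/mol for the barrier in electronic energy above the minimum at the reactant end of the path at B3LYP-D3(BJ)/def2-SVP in the gas phase was 2.7 kcal/mol too low.

We return to C8-O9 and S5-C7 once more, at the close of the stretch: at 100% of the stretch of the path in which the bonds change the electronic energy at B3LYP-D3(BJ)/def2-SVP in the gas phase is 19.8 kcal/mol above the minimum at the reactant end of the path, with C8-O9 at 2.45 Å (bond order 0.02), S5-C7 at 2.71 Å (0.10). The point at 100% of that stretch is not the path's end: its energy stands 12.1 kcal/mol above the minimum at the product end of the path. The calculation gives a reaction energy in electronic energy between the minima at the two ends of the path at B3LYP-D3(BJ)/def2-SVP in the gas phase that comes to 7.7 kcal/mol. This step's reaction energy is better taken from ωB97M-V/def2-TZVP, which on the same geometries gives +18.1 kcal/mol.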